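Which way round does the alkene add to this molecule, and how high is the barrier each way?

Let us begin with the two drawings. One partner is `C[N+:6](=[CH2:1])[N-:2]C(=O)C(F)(F)F`. Its C1 is a methylene end joined by a double bond to N6, and N6 carries a formal positive charge and a methyl group. N2, the neighbour of N6, carries a formal negative charge and the trifluoroacetyl group. The other partner is `C[C:8](C)=[CH2:4]`, an alkene in which C8 bears two methyl groups and C4 is a methylene end.

Two new bonds must form, and the partners can meet in two ways. On the substituted carbon at nitrogen path, C1-C4 forms and N2-C8 forms, as drawn here: `C[N+:6](=[CH2:1])[N-:2]C(=O)C(F)(F)F.C[C:8](C)=[CH2:4]>>C[N:6]1[CH2:1][CH2:4][C:8](C)(C)[N:2]1C(=O)C(F)(F)F`. That gives `C[N:6]1[CH2:1][CH2:4][C:8](C)(C)[N:2]1C(=O)C(F)(F)F`. On the substituted carbon at carbon path, C1-C8 forms and N2-C4 forms: `C[N+:6](=[CH2:1])[N-:2]C(=O)C(F)(F)F.C[C:8](C)=[CH2:4]>>C[N:6]1[CH2:1][C:8](C)(C)[CH2:4][N:2]1C(=O)C(F)(F)F`. That gives `C[N:6]1[CH2:1][C:8](C)(C)[CH2:4][N:2]1C(=O)C(F)(F)F`. Either product holds a five-membered ring. On either path C1-N6 drops to a single bond, and the bond between C4 and C8 drops to a single bond as well.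

Which pairing should come first to mind? The forecaster reasoned that C1 would be the electrophilic end of the molecule, and that the trifluoroacetyl group would make N2 a poor nucleophile. It reasoned that C4 should start bonding to C1, leaving cationic character on C8 that the two methyl groups would stabilise. N2 would then close onto C8. The rival pairing would ask C8 to attack C1 and the deactivated N2 to bond to C4, which the forecaster judged to run against the matching of charges. The forecaster expected that the substituted carbon at nitrogen path would have the lower barrier, and it guessed a moderate margin between the two barriers.

A word on the energies: unless something else is named, an energy here is an electronic energy at ωB97M-V/def2-TZVP on geometries from B3LYP-D3(BJ)/def2-SVP in the gas phase and a barrier is counted from the separated molecules. The blind forecast that the substituted carbon at nitrogen path would have the lower barrier holds: the barrier in electronic energy above the separated molecules at ωB97M-V/def2-TZVP//B3LYP-D3(BJ)/def2-SVP in the gas phase on the substituted carbon at nitrogen path, 9.7 kcal/mol, is lower than that on the substituted carbon at carbon path, 15.1 kcal/mol. As for the margin, the blind forecast of 3.0 kcal/mol for the gap by which the substituted carbon at nitrogen path would lie below the other, both barriers taken in electronic energy above the separated molecules at ωB97M-V/def2-TZVP//B3LYP-D3(BJ)/def2-SVP in the gas phase, came out 2.4 kcal/mol too small.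

Now walk along each path to its transition state, and look at the two forming bonds. The optimised structure on the one path has 1.98 Å for C1-C4 and 2.79 Å for N2-C8 at the transition state of the substituted carbon at nitrogen path. At the transition state of the substituted carbon at nitrogen path, C1-C4 is further along than N2-C8. The rival saddle point has 2.20 Å for C1-C8 and 2.27 Å for N2-C4 at the transition state of the substituted carbon at carbon path.

With both structures in view, we can set the paths against each other. Of the two, the substituted carbon at nitrogen path is favoured over the substituted carbon at carbon path, of the paths computed. In numbers, the barrier in electronic energy above the separated molecules at ωB97M-V/def2-TZVP//B3LYP-D3(BJ)/def2-SVP in the gas phase of the substituted carbon at nitrogen path lies 5.4 kcal/mol below that of the substituted carbon at carbon path.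

What sets the two transition states apart? Start with how far the bonds have come. By bond order is meant the Wiberg bond order in the IAO basis, at B3LYP-D3(BJ)/def2-SVP. The mean share of their change in bond order that the two forming bonds have made at the transition state of the substituted carbon at carbon path, 33%, and that at the transition state of the substituted carbon at nitrogen path, 32%, are about the same. Next comes the balance between the two bonds: the synchronicity at the transition state of the substituted carbon at carbon path, 0.87, is larger than that at the transition state of the substituted carbon at nitrogen path, 0.43. On the position along the path, the transition state is early in both paths.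

Now look at the far end of each path, the two rings. The reaction energy in electronic energy between the separate, relaxed molecules of the two sides at ωB97M-V/def2-TZVP//B3LYP-D3(BJ)/def2-SVP in the gas phase on the substituted carbon at nitrogen path, -45.9 kcal/mol, is lower than that on the substituted carbon at carbon path, -42.9 kcal/mol.

One more comparison of barriers remains. The barrier in electronic energy above the separated molecules at B3LYP-D3(BJ)/def2-SVP in the gas phase on the substituted carbon at carbon path, 8.4 kcal/mol, is higher than that on the substituted carbon at nitrogen path, 2.4 kcal/mol.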